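`CO[CH2:1][O:3][N:5](C)N(C)C`

C1-N5 has to form and C1-O3 has to break in the reaction `CO[CH2:1][O:3][N:5](C)N(C)C>>CO[CH2:1][N+:5](C)(N(C)C)[O-:3]`. The class of this step gathers steps that start from one molecule, drawn from two public data sets and recomputed alike, in each of which, as here, a carbon-nitrogen bond forms and a carbon-oxygen bond breaks. Of a structure only the changing bonds, and which of them have an atom in common, decide on membership; 10 non-hydrogen atoms is the largest member's size. The reactant is an open chain with no formal charge. A methoxy group stands on the methylene carbon C1, and C1 is bonded in turn to O3. O3 is bonded to N5, so the three reacting atoms lie in a row with O3 between C1 and N5. N5 carries a methyl group and a dimethylamino group, which gives it three substituents with O3 counted. The nitrogen of the dimethylamino group is bonded directly to N5 and bears two methyl groups of its own. C1 bears two hydrogens, and its two heavy neighbours in the reactant are both oxygen atoms. In the step C1 changes partner, from O3 to the neighbouring atom N5, and takes the methoxy group along. The new C1-N5 bond gives N5 four substituents and a formal positive charge, and O3, now bonded to N5 alone, bears a formal negative charge. Barriers from the minimum at the reactant end of the path, in electronic energy, in the gas phase, on geometries optimised at B3LYP-D3(BJ)/def2-SVP. This step's barrier reads 68.6 kcal/mol at B3LYP-D3(BJ)/def2-SVP and 66.5 kcal/mol at ωB97M-V/def2-TZVP, a move by -2.1 kcal/mol. Among the 120 steps of its class computed alike the median move is -0.6 kcal/mol; between -2.1 kcal/mol and +3.6 kcal/mol lie eight of ten: this step lies at the lower edge of that span. Here the allowance outweighs the class's median move, -0.6 kcal/mol; for a next step of this class computed alike, add the class's median to its barrier at B3LYP-D3(BJ)/def2-SVP and allow 4.2 kcal/mol either way for the barrier at ωB97M-V/def2-TZVP: it held in eight of ten or more of these steps. Left as it stands, this step's 68.6 kcal/mol at B3LYP-D3(BJ)/def2-SVP lies 2.1 kcal/mol from its barrier at ωB97M-V/def2-TZVP; the sum with the median, 68.0 kcal/mol, is 1.5 kcal/mol off, within the allowance. The 120 steps counted include this step.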